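Take the drawn structure: `c1ccc2cc[cH:4][c:9](-[c:1]3[c:8]([C:7]#N)c(=O)[nH]c([cH:10]3)-c3ccc4ccccc4c3)[c:2]2[cH:3]1`. Begin at the cyano group, where C7 is bonded to C8. C8 belongs to a six-membered ring that also holds a carbonyl carbon and a nitrogen bearing hydrogen. Walking the other way round this ring from C8, we reach C1, then C10, and then a ring carbon carrying a naphthalene unit that stays out of the motion. C1 carries the single bond C1-C9, and C9 belongs to a second naphthalene unit. This bond is the moving part.

What happens here is a turn around the bond that joins two aromatic rings, through the plane. Around C1-C9, C2 belongs to a fused ring, C4 bears a hydrogen, C8 bears a cyano group and C10 bears a hydrogen. Four questions follow from the drawing. Which atoms must pass each other? How far does the twist travel, and how near do the passing atoms come? Does the bond or the angle at C9 give way? How large is the barrier, and do the two ends differ in energy?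

The origin of both geometries and energies is OrbMol v2, a neural network potential. Now we can read the path itself. Going through the plane brings C8 past C4 and C10 past C2. The twist of one ring against the other goes from about 60° at the start to 11° at the saddle and to about 60° at the end. At the transition state the torsion C8-C1-C9-C2 comes to 164°. Where C8 passes C4, the nearest approach is C7···H4 at 2.11 Å. The potential stands in for ωB97M-V/def2-TZVPD. At the transition state, where C10 meets C2, H10···H3 is down to 1.68 Å. C1-C9 measures 1.50 Å in the transition structure, against 1.49 Å at the start and 1.49 Å at the end. The angle C1-C9-C2 reads 126° at the saddle, against 120° at the start and 121° at the end.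

Numbers mean gas-phase electronic energy, measured from the starting minimum. The path from start to end crosses a barrier of 18.8 kcal/mol. The path was followed from one starting conformer. End minus start is 0.2 kcal/mol, too little to call one the lower. A second flat form, C8 beside C2, was left out.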